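In `C[O:3][C:5](=[CH2:8])[C:1](=[OH+])/[CH:6]=[CH:7]/Cl>>C[O:3][C+:5]1[CH2:8][C@@H:7](Cl)[CH:6]=[C:1]1O` one bond has to be made, C8-C7, and none is drawn as breaking. The step drawn here, read from left to right, is a Nazarov cyclisation. The new bond joins the methylene end C8, which stands on C5 beside the methoxy group, to C7, the chlorine-bearing end of the other double bond. C1, in the middle of the chain, carries the protonated oxygen. The drawn product `C[O:3][C+:5]1[CH2:8][C@@H:7](Cl)[CH:6]=[C:1]1O` is a five-membered ring. Around the new bond the drawing shifts the double bonds: C8-C5 drops to a single bond, C6-C7 drops to a single bond, the bond from C1 to the protonated oxygen drops to a single bond, and C1-C6 rises to a double bond. The formal positive charge, drawn on the protonated oxygen on the left, stands on C5 on the right, next to O3.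

How far has C8-C7 come when the saddle point is reached? Where do the neighbouring bonds stand at that moment? And do the two carbons that meet trade charge on the way there?

By bond order is meant the Wiberg bond order in the IAO basis, by charge the IAO charge, at B3LYP-D3(BJ)/def2-SVP. The optimised transition state shows a C8-C7 distance of 2.31 Å at the transition state, and the path ends with a C8-C7 distance of 1.54 Å at the product end of the path. The same contact carries a C8-C7 bond order of 0.33 at the transition state, and C8-C7 stands at 30% of its change in bond order. The transition state is early. Along the chain the saddle point has a C8-C5 bond order of 1.42 at the transition state, a C6-C7 bond order of 1.34 and a C1-C6 bond order of 1.44. C5-O3, drawn as a single bond on both sides, carries a C5-O3 bond order of 1.22.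

As for the two carbons that meet, the calculation places a charge of -0.23 e on C8 at the reactant end of the path and a charge of -0.24 e on C8 at the transition state. Their partner shows a charge of -0.05 e on C7 at the reactant end of the path and a charge of -0.06 e on C7 at the transition state.

How high is the climb to this point, and where does the step end? For the energies, the level is ωB97M-V/def2-TZVP//B3LYP-D3(BJ)/def2-SVP in the gas phase and the energies are given in electronic energy, unless something else is named; a barrier is counted from the minimum at the reactant end of the path. The step has to pass a barrier in electronic energy above the minimum at the reactant end of the path at ωB97M-V/def2-TZVP//B3LYP-D3(BJ)/def2-SVP in the gas phase that comes to 8.2 kcal/mol. It ends with a reaction energy of -27.8 kcal/mol in electronic energy between the minima at the two ends of the path at ωB97M-V/def2-TZVP//B3LYP-D3(BJ)/def2-SVP in the gas phase.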